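Notes to self on one step, read from the reactant end, with every bond still as drawn. Two molecules. One is `[CH2:3]=[NH+:4][CH2-:7]`: a chain of three heavy atoms, C3 double-bonded to N4 and N4 single-bonded to C7, with a formal plus on N4 and a formal minus on C7. N4 also holds one hydrogen. The other is `FC(F)(F)OC[C:2]#[CH:1]`: C1 is the terminal alkyne carbon and bears a hydrogen, C2 is triple-bonded to it and bears a methylene group, and that methylene leads through oxygen to a trifluoromethyl group.

The step as drawn: `[CH2:3]=[NH+:4][CH2-:7].FC(F)(F)OC[C:2]#[CH:1]>>FC(F)(F)OC[C:2]1=[CH:1][CH2:3][NH:4][CH2:7]1`. The step drawn here, read from left to right, is a 1,3-dipolar cycloaddition of an azomethine ylide to an alkyne.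

Reading the labels across the arrow: C3-C1 forms and C7-C2 forms, so two bonds form, both between carbons. The chain ends C3 and C7 are each tied to one alkyne carbon, so a ring closes. The product `FC(F)(F)OC[C:2]1=[CH:1][CH2:3][NH:4][CH2:7]1` has a five-membered ring holding one nitrogen and four carbons. C3-N4 drops to a single bond. C1-C2 is triple on the left of the arrow and double on the right. The formal charges on N4 and C7 are gone on the right, and the product is neutral. The side chain stays on C2, so C2 sits in the ring between C1 and C7, and C1 sits between C2 and C3.

Conventions for everything below: the level is B3LYP-D3(BJ)/def2-SVP in the gas phase, the energies are given in electronic energy and a barrier is counted from the complex of the two partners, unless something else is named. Also, charges are IAO charges and bond orders are Wiberg bond orders in the IAO basis.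

How high is the barrier of this step? The calculation gives a barrier that comes to 1.2 kcal/mol above the complex of the two partners, in electronic energy at B3LYP-D3(BJ)/def2-SVP in the gas phase. Beside it stands a barrier that comes to 2.0 kcal/mol above the complex of the two partners, in electronic energy at ωB97M-V/def2-TZVP//B3LYP-D3(BJ)/def2-SVP in the gas phase.

The path runs in one stage. Where does the transition state lie on that path? The transition state lies at 18% of the stretch of the path in which the bonds change. How far have the bond changes come at that point? Judged by how far the bond changes have come at the transition state, 14% on average (under 40% early, over 60% late), the transition state is early; the per cent of the stretch says where it lies on the way, which is another measure.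

The atoms to watch along the path are the pairs C3 with C1 and C7 with C2: 18% of the way along the stretch of the path in which the bonds change, the electronic energy at B3LYP-D3(BJ)/def2-SVP in the gas phase lies 1.2 kcal/mol above the complex of the two partners; C3-C1 measures 2.53 Å (bond order 0.19), C7-C2 measures 2.61 Å (0.16).

Same atoms once more, C3 with C1 and C7 with C2: 73% of the way along that stretch, the energy lies at -36.7 kcal/mol; C3-C1 measures 1.80 Å (bond order 0.86), C7-C2 measures 1.96 Å (0.76).

From the point at 73% of that stretch the energy has 44.0 kcal/mol yet to fall to the minimum at the product end of the path. The step carries a -80.7 kcal/mol reaction energy between the minima at the two ends of the path, in electronic energy at B3LYP-D3(BJ)/def2-SVP in the gas phase.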